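`C[C:8](C)=[C:6]=O.CCC[CH:4]=[O:7]`

C8 of `C[C:8](C)=[C:6]=O` carries two methyl groups and is double-bonded to C6, which in turn carries the ketene oxygen. In `CCC[CH:4]=[O:7]`, C4 bears a propyl chain and a hydrogen and is double-bonded to O7. As drawn, from left to right, this step is a [2+2] cycloaddition of a ketene with a carbonyl compound to a beta-lactone. Two bonds must form, C8-C4 and C6-O7, while C8-C6 and C4-O7 each drop to a single bond. The product `CCC[C@H]1OC(=O)C1(C)C` contains a ring of four atoms.

The forecaster pictured O7 attacking C6 ahead of the closure at C4. It reasoned, probably mistakenly, that the methyl groups on C8 should help this attack; they tend instead to make C6 less electrophilic and harder to reach. It also reasoned that two costs should remain: the aldehyde oxygen would be a weak nucleophile, and the ketene would have to bend. The forecaster reasoned that exchanging two pi bonds for two sigma bonds should release much energy. It expected the four-membered ring to take a good part of that back. The forecaster expected a clearly downhill step that would stay short of an enormous release.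

Unless something else is named, an energy here is an electronic energy at ωB97M-V/def2-TZVP on geometries from B3LYP-D3(BJ)/def2-SVP in the gas phase, and a barrier is counted from the separated molecules. The calculation assigns the step a 26.4 kcal/mol barrier in electronic energy above the separated molecules at ωB97M-V/def2-TZVP//B3LYP-D3(BJ)/def2-SVP in the gas phase. The blind forecast of 26.0 kcal/mol for the barrier in electronic energy above the separated molecules at ωB97M-V/def2-TZVP//B3LYP-D3(BJ)/def2-SVP in the gas phase lies 0.4 kcal/mol under the calculated value and counts as a hit.

The same saddle point can be quoted in other kinds of energy. Zero-point terms bring a 27.7 kcal/mol barrier in electronic energy with zero-point energy above the separated molecules at ωB97M-V/def2-TZVP//B3LYP-D3(BJ)/def2-SVP in the gas phase. Next comes a 27.0 kcal/mol barrier in enthalpy above the separated molecules at ωB97M-V/def2-TZVP//B3LYP-D3(BJ)/def2-SVP in the gas phase. The free energy then appears as a 39.7 kcal/mol barrier in free energy (harmonic, 1 atm) above the separated molecules at ωB97M-V/def2-TZVP//B3LYP-D3(BJ)/def2-SVP in the gas phase. Treating the low modes separately gives a 40.6 kcal/mol barrier in free energy (low modes after Grimme, 1 atm) above the separated molecules at ωB97M-V/def2-TZVP//B3LYP-D3(BJ)/def2-SVP in the gas phase. A free energy for dissolved species refers to a standard state of fixed molar concentration, where the pressure standard refers to an ideal gas. On that standard state the calculation reaches a 37.8 kcal/mol barrier in free energy (harmonic, 1 M) above the separated molecules at ωB97M-V/def2-TZVP//B3LYP-D3(BJ)/def2-SVP in the gas phase, and with the low modes treated separately, a 38.7 kcal/mol barrier in free energy (low modes after Grimme, 1 M) above the separated molecules at ωB97M-V/def2-TZVP//B3LYP-D3(BJ)/def2-SVP in the gas phase.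

A second starting point for the count gives the step a 29.7 kcal/mol barrier in electronic energy above the complex of the two partners at ωB97M-V/def2-TZVP//B3LYP-D3(BJ)/def2-SVP in the gas phase. Counted from the complex of the two partners the barrier in electronic energy at B3LYP-D3(BJ)/def2-SVP in the gas phase is 5.5 kcal/mol higher than counted from the separated molecules. The depth of the complex is no sharp number here: in a double-zeta basis close partners borrow each other's basis functions, and that lowers both the complex and the transition state by a few kcal/mol against the separated molecules. In free energy, the same starting point yields a 33.2 kcal/mol barrier in free energy (harmonic, 1 M) above the complex of the two partners at ωB97M-V/def2-TZVP//B3LYP-D3(BJ)/def2-SVP in the gas phase.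

There remains the balance between the two ends of the step, where the calculation places a reaction energy of -36.2 kcal/mol in electronic energy between the separate, relaxed molecules of the two sides at ωB97M-V/def2-TZVP//B3LYP-D3(BJ)/def2-SVP in the gas phase. The blind forecast of -20.0 kcal/mol for the reaction energy in electronic energy between the separate, relaxed molecules of the two sides at ωB97M-V/def2-TZVP//B3LYP-D3(BJ)/def2-SVP in the gas phase lies 16.2 kcal/mol over the calculated value.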